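`C/[C:5]([C:2](N)=[C:6]=O)=[CH:1]\N`

Which bonds have to be made or broken among C1, C2, C5 and C6? Read the reaction as drawn: `C/[C:5]([C:2](N)=[C:6]=O)=[CH:1]\N>>C[C:5]1=[C:2](N)[C:6](=O)[CH:1]1N`. What changes in this step is this: a carbon-carbon bond forms, a carbon-carbon single bond becomes a double bond and two carbon-carbon double bonds become single bonds; the class of this step holds steps that start from one molecule, taken from a public data set and computed anew, that share one pattern of such changes with it. Of a structure only the changing bonds, and which of them have an atom in common, decide on membership; 10 non-hydrogen atoms is the largest member's size.

So what do you have at the start? One open-chain molecule, a ketene: C6 carries the oxygen by a double bond and is double-bonded to C2 as well. C2 bears an amino group and is joined by a single bond to C5. C5 bears a methyl group and is double-bonded to C1, and C1 bears an amino group and one hydrogen. Which atoms lie between C1 and C6? C5 and C2, in a chain of four carbons with C1 and C6 at its ends. Which bond is new? C1-C6 forms, and it joins those two ends. What of the other three bonds? C2-C6 drops to a single bond, C5-C1 drops to a single bond, and C2-C5 rises to a double bond. What is new in the product? A four-membered carbon ring: C6 is now a ketone carbon, C1 is a saturated ring carbon with its amino group and hydrogen, and the ring's double bond carries the amino group on C2 and the methyl group on C5.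

The two barriers told here count from the minimum at the reactant end of the path; in this class one molecule passes through the saddle point; all at B3LYP-D3(BJ)/def2-SVP in the gas phase, the geometries and harmonic frequencies too. To the electronic barrier is added the change in zero-point energy, the energy that a molecule's vibrations keep even at absolute zero. The electronic barrier of this step, 18.0 kcal/mol, becomes 16.5 kcal/mol with zero-point energy: the correction amounts to -1.5 kcal/mol. 344 steps of the class are counted: their median correction is -1.3 kcal/mol, and four of five run from -1.8 kcal/mol to -0.8 kcal/mol; this step's correction lies inside that range. With 1.3 kcal/mol taken off, the electronic barrier met the barrier with zero-point energy within 0.5 kcal/mol in at least four of five counted steps; the same serves for a further step of the class. Here: 18.0 kcal/mol less 1.3 kcal/mol leaves 16.7 kcal/mol, against 16.5 kcal/mol computed: 0.2 kcal/mol apart, inside the margin.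

How often such an estimate holds was counted on some computed cases of the class; for further cases it may hold less often.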